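The forecaster saw the structures, the bonds that change, the level and the medium, and it saw no number of the calculation. The step as drawn is `CC[S+:6]([CH2:4][CH3:8])[CH-:7]c1ccc(Cl)cc1>>[CH2:8]=[CH2:4].CC[S:6][CH2:7]c1ccc(Cl)cc1`.

As drawn, from left to right, this step is an alpha',beta elimination of a free sulfonium ylide over five centres, the ylide carbon taking the beta hydrogen, giving an alkene and a sulfide.

What do the structures show? On the left, S6 carries the positive formal charge and C7 the negative one. C7 is bonded to S6 and to the chlorophenyl ring. S6 also holds two ethyl groups, and in one of them C4 is the carbon bonded to S6, while C8 is the end carbon that bears H8. On the right, the former H8 stands on C7, and S6 is a neutral sulfide that keeps C7 and the other ethyl group. C4 and C8 leave as ethene. So H8-C7 forms, H8-C8 breaks, C4-S6 breaks, and C8-C4 rises to a double bond.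

What would someone with only these drawings foresee? The forecaster pictured C7 as an internal base that reaches over to H8. It thought the electrons left on C8 would then push out the sulfur. The forecaster judged this base to be a tame one, since the aryl ring and the neighbouring sulfonium spread its charge. The proton transfer should then be the harder part, and the unactivated C8 should bring no extra help. The forecaster inferred a value for the barrier from these points. The forecaster expected C4-S6 to stretch a good deal and still stop short of a complete break. It expected H8 to be caught in transit, with H8-C7 partly made. The forecaster judged the transition state to be central, balanced between reactant and product character.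

How far apart do the reacting atoms stand? The calculation locates a saddle point with a single imaginary frequency of 572i cm-1. For the bond to sulfur, the optimised path runs from C4-S6 at 1.88 Å at the reactant end of the path to C4-S6 at 2.45 Å at the transition state. The forecast of 2.30 Å for C4-S6 turned out 0.15 Å too short, which counts as a hit.

The bond that H8 leaves runs from H8-C8 at 1.10 Å at the reactant end of the path to H8-C8 at 1.24 Å at the transition state. The bond that H8 enters pairs H8-C7 at 1.10 Å at the product end of the path with H8-C7 at 1.62 Å at the transition state. The forecast of 1.45 Å for H8-C7 turned out 0.17 Å too short.

Which atoms carry the motion over the top? H8-C7 makes up 69% of the stretching of the three forming and breaking bonds in the imaginary mode, H8-C8 makes up 28% of the stretching of the three forming and breaking bonds in the imaginary mode and C4-S6 makes up 3% of the stretching of the three forming and breaking bonds in the imaginary mode.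

Next comes the question of progress. The charges are IAO charges and the bond orders are of Wiberg's kind, in the IAO basis, at B3LYP-D3(BJ)/def2-SVP. How far has each bond come? The calculation gives a bond order of 0.29 for H8-C7 at the transition state, a bond order of 0.64 for H8-C8 and a bond order of 0.37 for C4-S6. H8-C7 has made 30% of its change in bond order, and H8-C8 has made 32% of its change in bond order. C4-S6 has made 56% of its change in bond order. The three forming and breaking bonds have made 39% of their change in bond order on average. The blind forecast that the transition state would be central does not hold: the saddle point is early.

Where does the charge go on the way there? For the sulfur, the calculation sets a charge of 0.72 e on S6 at the reactant end of the path beside a charge of 0.38 e on S6 at the transition state. For the carbon that receives the hydrogen, it sets a charge of -0.59 e on C7 at the reactant end of the path beside a charge of -0.41 e on C7 at the transition state.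

How high is the climb, and what does the whole step yield? Energies are given in free energy (harmonic, 1 atm) at ωB97M-V/def2-TZVP//B3LYP-D3(BJ)/def2-SVP in the gas phase and a barrier is counted from the minimum at the reactant end of the path, unless something else is named. Across the step the calculation arrives at a -25.4 kcal/mol reaction energy at ωB97M-V/def2-TZVP//B3LYP-D3(BJ)/def2-SVP in the gas phase, in free energy (harmonic, 1 atm), between the minima at the two ends of the path. In the calculation, with the saddle point and the minima on both sides kept as optimised at B3LYP-D3(BJ)/def2-SVP, the barrier in free energy (harmonic, 1 atm) above the minimum at the reactant end of the path in the gas phase comes to 11.0 kcal/mol at B3LYP-D3(BJ)/def2-SVP, 12.0 kcal/mol at B3LYP-D3(BJ)/6-31G(d), 14.3 kcal/mol at B3LYP-D3(BJ)/def2-TZVP, 19.4 kcal/mol at M06-2X/def2-TZVP and 20.5 kcal/mol at ωB97M-V/def2-TZVP. The blind forecast of 28.0 kcal/mol for the barrier in free energy (harmonic, 1 atm) above the minimum at the reactant end of the path at ωB97M-V/def2-TZVP//B3LYP-D3(BJ)/def2-SVP in the gas phase turned out 7.5 kcal/mol too high.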